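I read the drawing: `CO[C:8]([CH:7]=[CH2:4])=[CH2:5].CN(C)C(=O)[C:3]#[CH:6]>>CO[C:8]1=[CH:7][CH2:4][CH:6]=[C:3](C(=O)N(C)C)[CH2:5]1`. C8 carries the methoxy group. C7 is its neighbour on one side and C5 on the other. C4 and C5 are the two methylene ends. C3 carries the dimethylamide group through the carbonyl carbon. C6 bears one hydrogen. That fixes where each group stands. The methoxy carbon is bonded directly to the reacting end C5, and the amide carbonyl is bonded directly to the reacting carbon C3.

Now the bonds. Two must form: C4-C6 and C5-C3. C7-C8 rises to a double bond. C4-C7 and C8-C5 each drop to a single bond. The triple bond C6-C3 ends as a double bond. The product is a ring of six carbons: C8, C7, C4, C6, C3 and C5. I commit to that reading.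

The step drawn here, read from left to right, is a Diels-Alder reaction with an alkyne as the dienophile.

Turning an acyl group about its bond to the alkyne carbon can give more than one saddle point, and only one of them is given here, so its barrier is not shown to be the lowest; a check of eight reactions of amide, aldehyde, trifluoromethyl ketone and diester alkynes (b3lyp-d3bj with def2-svp, up to five starts each) found two to four, the two lowest about the same in height on six, close on two.

What height comes from these structures alone? The forecaster expected this pairing to react more easily than the parent diene with ethylene. The forecaster reasoned that an alkyne should be a somewhat poorer partner than the matching alkene. The forecaster thought that lone-pair donation from nitrogen should soften the amide as an acceptor. The forecaster assumed that the diene would pay a little to reach its cisoid shape.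

And the energy of the whole step? The forecaster argued that two pi bonds would be traded for two new single bonds. The forecaster expected an alkyne partner to release more energy than an alkene partner. The forecaster reasoned that conjugation in the product should add to that.

Now I want a number. I fix one convention: unless the sentence names something else, read every energy as electronic energy at ωB97M-V/def2-TZVP on geometries from B3LYP-D3(BJ)/def2-SVP in the gas phase and every barrier as measured from the separated molecules.

The calculation gives a 20.9 kcal/mol barrier above the separated molecules, in electronic energy at ωB97M-V/def2-TZVP//B3LYP-D3(BJ)/def2-SVP in the gas phase. The blind forecast of 18.0 kcal/mol for the barrier in electronic energy above the separated molecules at ωB97M-V/def2-TZVP//B3LYP-D3(BJ)/def2-SVP in the gas phase lies 2.9 kcal/mol under the calculated value.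

Where does the count start? The two partners can also sit together as a complex, and I start there next. Counted that way, I get a 25.0 kcal/mol barrier above the complex of the two partners, in electronic energy at ωB97M-V/def2-TZVP//B3LYP-D3(BJ)/def2-SVP in the gas phase. I check the distance between the two starting points. Counted from the complex of the two partners the barrier in electronic energy at B3LYP-D3(BJ)/def2-SVP in the gas phase is 5.7 kcal/mol higher than counted from the separated molecules. The depth of the complex is no sharp number here: in a double-zeta basis close partners borrow each other's basis functions, and that lowers both the complex and the transition state by a few kcal/mol against the separated molecules.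

Next I keep the structures as they are and change the method. Level after level on the same structures (the saddle point and the minima on both sides, from B3LYP-D3(BJ)/def2-SVP), the barrier in electronic energy above the separated molecules in the gas phase reads 14.0 kcal/mol at B3LYP-D3(BJ)/def2-SVP, 13.0 kcal/mol at B3LYP-D3(BJ)/6-31G(d), 19.8 kcal/mol at M06-2X/6-311+G(d,p), 17.6 kcal/mol at M06-2X/6-31G(d) and 20.9 kcal/mol at ωB97M-V/def2-TZVP. I take two of these against the level of the geometry. Set against B3LYP-D3(BJ)/def2-SVP, M06-2X/6-311+G(d,p)//B3LYP-D3(BJ)/def2-SVP raises the barrier, counted from the separated molecules, by 5.8 kcal/mol; both barriers are in electronic energy in the gas phase. Set against B3LYP-D3(BJ)/def2-SVP, M06-2X/6-31G(d)//B3LYP-D3(BJ)/def2-SVP raises the barrier, counted from the separated molecules, by 3.6 kcal/mol; both barriers are in electronic energy in the gas phase.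

Last, I go to where the step leads. The path delivers a reaction energy of -57.1 kcal/mol between the minima at the two ends of the path, in electronic energy at ωB97M-V/def2-TZVP//B3LYP-D3(BJ)/def2-SVP in the gas phase. I also note a reaction energy of -57.9 kcal/mol between the minima at the two ends of the path, in electronic energy at B3LYP-D3(BJ)/def2-SVP in the gas phase. The reaction has a reaction energy of -65.0 kcal/mol between the separate, relaxed molecules of the two sides, in electronic energy at ωB97M-V/def2-TZVP//B3LYP-D3(BJ)/def2-SVP in the gas phase. The blind forecast of -45.0 kcal/mol for the reaction energy in electronic energy between the separate, relaxed molecules of the two sides at ωB97M-V/def2-TZVP//B3LYP-D3(BJ)/def2-SVP in the gas phase lies 20.0 kcal/mol over the calculated value.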